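Look first at the groups on the reacting atoms in the reaction as drawn: `CN(C)C(=O)[C:8]1=[C:1](C(F)(F)F)[CH2:2][O:9][C:7](=O)[CH2:5]1>>CN(C)C(=O)[C:8]([C:1](C(F)(F)F)=[CH2:2])=[CH2:5].O=[C:7]=[O:9]`. As drawn, from left to right, this step is a retro-hetero-Diels-Alder loss of carbon dioxide from a 3,6-dihydro-2-pyranone to a diene.

Start with the left side. You have one six-membered ring, with one oxygen and one carbonyl group among its members. C7 is the carbonyl carbon: it carries its exocyclic oxygen and is joined to the ring oxygen O9 and to the methylene carbon C5. O9 links on to a second methylene carbon, C2. What stands next to those two methylene carbons? C5 is bonded to C8, which bears the dimethylamide group, and C2 is bonded to C1, which bears the trifluoromethyl group. C8 and C1 are the two ends of the ring's carbon-carbon double bond.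

And the right side? There you find two separate molecules. One is the open-chain diene, with C5 and C2 as its methylene ends and C8 and C1 as its inner carbons. The other is carbon dioxide, made up of C7, O9 and the former exocyclic oxygen.

Which bonds are gone? Two break: C5-C7 and C2-O9. Which are new? No pair of atoms is bonded on the right that was unbonded on the left. What you do see are changes between atoms already joined. C5-C8 rises to a double bond, C1-C2 rises to a double bond, and O9-C7 rises to a double bond, while C8-C1 drops to a single bond.

One set of geometries, optimised at B3LYP-D3(BJ)/def2-SVP, serves both levels; the energies are electronic, in the gas phase; by reaction energy is meant the difference between the separate, relaxed molecules of the two sides. For this step the calculation gives a reaction energy of -0.7 kcal/mol at B3LYP/def2-SVP and of 3.9 kcal/mol at B3LYP-D3(BJ)/def2-SVP: a shift of +4.6 kcal/mol; the two levels give the reaction energy opposite signs. Within the class, over 492 counted steps, the shift has its median at +4.3 kcal/mol; +3.6 kcal/mol to +5.9 kcal/mol holds eight of ten; among those counted, this step lies inside that span. With a further step of this class in hand, the estimate of the reaction energy at B3LYP-D3(BJ)/def2-SVP is the value at B3LYP/def2-SVP plus 4.3 kcal/mol; the margin is 1.6 kcal/mol (how far the span above reaches from its median); the margin tells how well the one level can stand in for the other in this class, not how accurate either is. On this step: -0.7 kcal/mol plus 4.3 kcal/mol gives 3.6 kcal/mol; the value computed at B3LYP-D3(BJ)/def2-SVP is 3.9 kcal/mol; the difference, 0.3 kcal/mol, is inside the margin.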